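`C/[N:7]=[N+:5](\C)[N-:9]C(=O)C(F)(F)F.Br[C:4]#[CH:1]>>C[N:7]1[N:5](C)[N:9](C(=O)C(F)(F)F)[C:4](Br)=[CH:1]1`

`COC(=O)[N-:9]/[N+:5](C)=[N:7]/C.Br[C:4]#[CH:1]>>COC(=O)[N:9]1[N:5](C)[N:7](C)[CH:1]=[C:4]1Br`

Each of the two reactions drawn here, read from left to right, is a 1,3-dipolar cycloaddition of an azimine to an alkyne.

Same in both: the alkyne is bromoacetylene, with bromine on C4 and hydrogen on C1, and the azimine is a chain of three nitrogens, N7, N5 and N9. N7 and N5 each carry a methyl group. N7-N5 is drawn as a double bond, N5 has the formal positive charge and N9 the formal negative one. Two bonds form in each reaction: N7-C1 and N9-C4. Neither drawing has a bond that breaks. N7-N5 drops to a single bond. C1-C4 is a triple bond in the alkyne and a double bond in the product.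

One group differs, the one on N9, and it is joined to N9 through its carbonyl carbon. The trifluoroacetyl member has a trifluoromethyl group on that carbonyl carbon; the methoxycarbonyl member has a methoxy group there. N9 gains a bond in the reaction, so the changed group sits directly on a reacting atom.

Each product is a neutral five-membered ring of N7, N5, N9, C4 and C1. The methyl groups stay on N7 and N5, the acyl group stays on N9, and bromine stays on C4.

Gaps of 1.0 kcal/mol or less are left uncalled; the zero of both barriers is the separated molecules; the kind of energy and the medium stay the same throughout: electronic energy, in the gas phase; no structure is optimised anew for either level: the geometries are those of B3LYP-D3(BJ)/def2-SVP.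

The trifluoroacetyl member comes to a barrier of 7.8 kcal/mol at B3LYP-D3(BJ)/def2-SVP, the methoxycarbonyl member to one of 6.4 kcal/mol: the two lie 1.4 kcal/mol apart, and the methoxycarbonyl member has the lower barrier.

The barriers at ωB97M-V/def2-TZVP are 13.6 kcal/mol for the trifluoroacetyl member and 11.7 kcal/mol for the methoxycarbonyl member: the two lie 1.9 kcal/mol apart, and the methoxycarbonyl member has the lower barrier.

Going from B3LYP-D3(BJ)/def2-SVP to ωB97M-V/def2-TZVP, the barrier of the trifluoroacetyl member moves by +5.8 kcal/mol, that of the methoxycarbonyl member by +5.3 kcal/mol; the methoxycarbonyl member's barrier less the trifluoroacetyl member's makes a gap of -1.4 kcal/mol before the change and of -1.9 kcal/mol after, a move of 0.5 kcal/mol.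

Taking the counted pairs of the class together, 354 pairs of 297 reactions, the sizes of the moves have these medians: 6.0 kcal/mol for a barrier, 0.5 kcal/mol for a gap; for eight of ten gaps the move is 1.6 kcal/mol or less; the order that is called at B3LYP-D3(BJ)/def2-SVP, in 213 pairs, stands at ωB97M-V/def2-TZVP in 187, is turned round in 1 and is too close to call in 25; this pair is one of those counted.

Should a further pair of this class come up, the gap at ωB97M-V/def2-TZVP is usually found within 1.6 kcal/mol of the gap at B3LYP-D3(BJ)/def2-SVP; a barrier by itself moves by 6.0 kcal/mol in the median, at least twice as far as a gap (0.5 kcal/mol); these numbers leave aside how near either level comes to the truth.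

Worked on this pair: a move of 0.5 kcal/mol, within the allowance of 1.6 kcal/mol; and the order stands: the lower barrier is the methoxycarbonyl member's at B3LYP-D3(BJ)/def2-SVP and at ωB97M-V/def2-TZVP.

How often such an estimate holds was counted on some computed cases of the class; for further cases it may hold less often.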